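What can be said before any energy is known? Start with the drawing: `FC(F)[CH2:4][OH:7].CC(C)(C)C[CH:5]=[O:6]>>FC(F)[CH:4]=[O:7].CC(C)(C)C[CH2:5][OH:6]`. C4 carries the oxygen O7 with its hydrogen H7, and H4 is one of the hydrogens on C4; the neighbouring carbon bears two fluorines. C5 is the carbonyl carbon, doubly bonded to O6, and its neighbour is a methylene group attached to a carbon with three methyl groups.

The step drawn here, read from left to right, is an uncatalysed transfer of two hydrogens from an alcohol to a carbonyl group.

Which bonds have to change? Comparing the two sides settles that much. H4-C4 breaks and O7-H7 breaks. H4-C5 forms and H7-O6 forms. C4-O7 rises to a double bond, and C5-O6 drops to a single bond.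

None of this says what the step costs. Before trusting any figure for that, one has to ask on which structures it rests. The saddle point and the minima on both sides were optimised at B3LYP-D3(BJ)/def2-SVP, and each other level named here is a single point on those geometries.

How high is the saddle point, and what exactly does such a figure refer to? Unless something else is named, barriers are counted from the separated molecules and given in electronic energy, in the gas phase, at B3LYP-D3(BJ)/def2-SVP. The calculation gives a barrier of 23.3 kcal/mol above the separated molecules, in electronic energy at B3LYP-D3(BJ)/def2-SVP in the gas phase. And how do the two sides of the drawing stand to each other? Between them lies a reaction energy of 8.6 kcal/mol between the separate, relaxed molecules of the two sides, in electronic energy at B3LYP-D3(BJ)/def2-SVP in the gas phase.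

A sceptic stops here. Does that barrier belong to the step alone, or also to the level that produced it? What does another level say for the very same structures?

Begin with the next level on those geometries. For the saddle point, the calculation yields a barrier of 27.5 kcal/mol above the separated molecules, in electronic energy at B3LYP/def2-SVP//B3LYP-D3(BJ)/def2-SVP in the gas phase. How large is the shift against the geometry's own level? From B3LYP-D3(BJ)/def2-SVP to B3LYP/def2-SVP//B3LYP-D3(BJ)/def2-SVP the barrier, counted from the separated molecules, rises by 4.2 kcal/mol; both barriers are in electronic energy in the gas phase. What of the two sides? Here they are separated by a reaction energy of 8.9 kcal/mol between the separate, relaxed molecules of the two sides, in electronic energy at B3LYP/def2-SVP//B3LYP-D3(BJ)/def2-SVP in the gas phase.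

Now another level, on the same geometries. Which barrier comes out there? The saddle point now carries a barrier of 31.6 kcal/mol above the separated molecules, in electronic energy at M06-2X/def2-TZVP//B3LYP-D3(BJ)/def2-SVP in the gas phase. And the shift? From B3LYP-D3(BJ)/def2-SVP to M06-2X/def2-TZVP//B3LYP-D3(BJ)/def2-SVP the barrier, counted from the separated molecules, rises by 8.3 kcal/mol; both barriers are in electronic energy in the gas phase. The two sides, once more, stand at a reaction energy of 9.7 kcal/mol between the separate, relaxed molecules of the two sides, in electronic energy at M06-2X/def2-TZVP//B3LYP-D3(BJ)/def2-SVP in the gas phase.

One level remains to be checked, again on the same geometries. What does it assign to this saddle point? The answer in the calculation is a barrier of 32.4 kcal/mol above the separated molecules, in electronic energy at ωB97M-V/def2-TZVP//B3LYP-D3(BJ)/def2-SVP in the gas phase. For the two sides it has a reaction energy of 9.2 kcal/mol between the separate, relaxed molecules of the two sides, in electronic energy at ωB97M-V/def2-TZVP//B3LYP-D3(BJ)/def2-SVP in the gas phase. What, then, is the shift here? From B3LYP-D3(BJ)/def2-SVP to ωB97M-V/def2-TZVP//B3LYP-D3(BJ)/def2-SVP the barrier, counted from the separated molecules, rises by 9.1 kcal/mol; both barriers are in electronic energy in the gas phase.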